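`O=[C:4]1[CH2:3][CH2:5][C@@H:9]1c1ncco1`

If C9-C5 and C3-C4 are the bonds that have to break in `O=[C:4]1[CH2:3][CH2:5][C@@H:9]1c1ncco1>>O=[C:4]=[CH:9]c1ncco1.[CH2:3]=[CH2:5]`, what is made on the other side, and what stands on each reacting atom?

The step drawn here, read from left to right, is a [2+2] cycloreversion of a cyclobutanone to a ketene and an alkene. The reactant `O=[C:4]1[CH2:3][CH2:5][C@@H:9]1c1ncco1` is a cyclobutanone, a four-membered ring with a ketone in it. The ring runs C4, C3, C5, C9 and back to C4, with C4 as the carbonyl carbon. Two ring bonds break, C9-C5 and C3-C4, and they lie opposite each other in the ring. Two molecules stand on the product side. One is the ketene `O=[C:4]=[CH:9]c1ncco1`, in which C9-C4 rises to a double bond and C4 also holds its oxygen by a double bond. The other is ethene `[CH2:3]=[CH2:5]`, in which C5-C3 rises to a double bond. No bond joins two atoms that were apart in the reactant. C3 and C5 each carry two hydrogens. C9 carries one hydrogen and an oxazole group, bonded through the carbon that lies between the ring nitrogen and the ring oxygen. C9 is a stereocentre in the reactant; in the ketene, with its double bond to C4, it is none.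

The two levels differ in how the energy is computed, not in the structures: the geometries are those of B3LYP-D3(BJ)/def2-SVP; electronic energies in the gas phase are used throughout; a reaction energy is the difference between the separate, relaxed molecules of the two sides. The reaction energy of this step is 25.4 kcal/mol at M06-2X/def2-TZVP, 27.7 kcal/mol at ωB97M-V/def2-TZVP; the shift is +2.3 kcal/mol. Over 53 counted steps of this class, shifts run from +2.0 kcal/mol to +2.7 kcal/mol in eight cases of ten, with a median of +2.3 kcal/mol; this step is among those counted and lies inside that span. For a further step of this class, the reaction energy at ωB97M-V/def2-TZVP is estimated as the one at M06-2X/def2-TZVP plus 2.3 kcal/mol; 0.4 kcal/mol is the margin, that span's farthest reach from its median; the margin is on the shift between the two levels alone, not on how accurate either level is. Worked on this step, 25.4 kcal/mol plus 2.3 kcal/mol makes 27.7 kcal/mol: the value at ωB97M-V/def2-TZVP, to the tenth.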